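Question: for the addition of `O=C/[CH:1]=[CH:4]/Cl` to `[CH2:2]=[CH:8]/[CH:7]=[CH:9]/COC`, how does the computed barrier differ among the levels applied to the same optimised geometries?

Answer. Begin with the bonds. C2-C4 forms and C9-C1 forms; these are the two new bonds, and none is marked as breaking. In the labelled reaction `COC/[CH:9]=[CH:7]/[CH:8]=[CH2:2].O=C/[CH:1]=[CH:4]/Cl>>COC[C@H:9]1[CH:7]=[CH:8][CH2:2][C@H:4](Cl)[C@H:1]1C=O` the carbon chain C9, C7, C8, C2 of `COC/[CH:9]=[CH:7]/[CH:8]=[CH2:2]` carries two double bonds. C2-C8 drops to a single bond, C7-C9 drops to a single bond, and C8-C7 rises to a double bond. In `O=C/[CH:1]=[CH:4]/Cl` the bond C4-C1 drops to a single bond. C4 bears the chlorine and C1 the aldehyde group, while C9 bears the methoxymethyl group. The product `COC[C@H]1C=CC[C@H](Cl)[C@H]1C=O` therefore holds the chlorine, the aldehyde group and the methoxymethyl group on three neighbouring ring carbons.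

At the saddle point the reacting atoms form a ring of six atoms; its shape is endo, with the four-carbon chain s-cis. The saddle point and the minima on both sides were optimised at B3LYP-D3(BJ)/def2-SVP in the gas phase, and each other level is a single point on those geometries.

What is open? How high is the barrier at the geometry's own level? What does each other level give for it, and for the reaction energy? By how much, and which way, does each differ from the geometry's own level?

A convention comes before the energies: unless something else is named, an energy here is an electronic energy at B3LYP-D3(BJ)/def2-SVP in the gas phase, and a barrier is counted from the separated molecules. For the barriers, on the geometries optimised at B3LYP-D3(BJ)/def2-SVP, the saddle point's and those of the minima on both sides, the barrier in electronic energy above the separated molecules in the gas phase comes to 8.5 kcal/mol at B3LYP-D3(BJ)/def2-SVP, 13.6 kcal/mol at B3LYP-D3(BJ)/def2-TZVP, 7.0 kcal/mol at PBE0-D3(BJ)/def2-SVP, 15.2 kcal/mol at ωB97X-D/6-311+G(d,p) and 12.8 kcal/mol at ωB97X-D/def2-SVP.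

Now the reaction energies, in the same order of levels. The geometry's own level yields a -44.8 kcal/mol reaction energy in electronic energy between the separate, relaxed molecules of the two sides at B3LYP-D3(BJ)/def2-SVP in the gas phase. With the other basis set on this method comes a -36.3 kcal/mol reaction energy in electronic energy between the separate, relaxed molecules of the two sides at B3LYP-D3(BJ)/def2-TZVP//B3LYP-D3(BJ)/def2-SVP in the gas phase. Next stands a -54.1 kcal/mol reaction energy in electronic energy between the separate, relaxed molecules of the two sides at PBE0-D3(BJ)/def2-SVP//B3LYP-D3(BJ)/def2-SVP in the gas phase. The calculation then finds a -47.8 kcal/mol reaction energy in electronic energy between the separate, relaxed molecules of the two sides at ωB97X-D/6-311+G(d,p)//B3LYP-D3(BJ)/def2-SVP in the gas phase. The remaining entry is a -52.6 kcal/mol reaction energy in electronic energy between the separate, relaxed molecules of the two sides at ωB97X-D/def2-SVP//B3LYP-D3(BJ)/def2-SVP in the gas phase.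

The shifts of the barrier against the geometry's own level come next, level by level. In electronic energy in the gas phase, the change from B3LYP-D3(BJ)/def2-SVP to B3LYP-D3(BJ)/def2-TZVP//B3LYP-D3(BJ)/def2-SVP raises the barrier, counted from the separated molecules, by 5.1 kcal/mol. In electronic energy in the gas phase, the change from B3LYP-D3(BJ)/def2-SVP to PBE0-D3(BJ)/def2-SVP//B3LYP-D3(BJ)/def2-SVP lowers the barrier, counted from the separated molecules, by 1.5 kcal/mol. In electronic energy in the gas phase, the change from B3LYP-D3(BJ)/def2-SVP to ωB97X-D/6-311+G(d,p)//B3LYP-D3(BJ)/def2-SVP raises the barrier, counted from the separated molecules, by 6.6 kcal/mol. In electronic energy in the gas phase, the change from B3LYP-D3(BJ)/def2-SVP to ωB97X-D/def2-SVP//B3LYP-D3(BJ)/def2-SVP raises the barrier, counted from the separated molecules, by 4.3 kcal/mol.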